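The bonds to make in `CC(=O)[C:8]#[N+:4][O-:3].COC[C:2]#[CH:9]>>COC[c:2]1[o:3][n:4][c:8](C(C)=O)[cH:9]1` are two, C8-C9 and O3-C2. The step drawn here, read from left to right, is a 1,3-dipolar cycloaddition of a nitrile oxide to an alkyne.

Now take the molecules one at a time. What do you have on the left of the arrow? One reactant, `CC(=O)[C:8]#[N+:4][O-:3]`, is the nitrile oxide: a chain of three atoms, with C8 triple-bonded to N4 and N4 singly bonded to O3. You can read the formal charges straight off this chain, a positive charge on N4 and a negative charge on O3. The other reactant, `[CH:9]#[C:2]COC`, is the alkyne, with C2 and C9 joined by a triple bond.

What does each reacting atom carry? C8 bears an acetyl group, attached through its carbonyl carbon, and N4 and O3 carry no substituent at all. C9 is the terminal carbon of the alkyne and bears a hydrogen. C2 bears a methoxymethyl group, attached through its methylene carbon.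

Which ends meet? Follow the labels. C8, the carbon with the acetyl group, forms its new bond to C9, the carbon with the hydrogen. O3, the charged oxygen, forms its new bond to C2, the carbon with the methoxymethyl group.

And what comes out? The product, `COC[c:2]1[cH:9][c:8](C(C)=O)[n:4][o:3]1`, carries one five-membered ring, an isoxazole. Walk round it and you pass C2, O3, N4, C8 and C9, and then you are back at C2.

What about the bonds that were there from the start? C8-N4 and C9-C2 are drawn as triple bonds in the reactants and as bonds of the ring in the product. N4-O3 stands on both sides of the arrow: on the left it joins the two charged atoms, on the right it is a bond of the ring. No bond breaks outright in this drawing, and every atom of both reactants ends up in the one product. Now look at the substituents on the finished ring. The acetyl group stands on C8, beside N4 and C9; the methoxymethyl group stands on C2, beside O3 and C9; and C9 keeps its hydrogen.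

Counted from the complex of the two partners, the energies are electronic, at B3LYP-D3(BJ)/def2-SVP in the gas phase; how far a bond has come is measured by the share made of its change in Wiberg bond order from end to end of the path. 10.7 kcal/mol up to the saddle point, -79.4 kcal/mol from end to end of the path. The saddle point in numbers: C8-C9 2.16 Å (bond order 0.25) and O3-C2 2.63 Å (bond order 0.13). The 118 steps of its class, computed alike, have a median of 18% for how far the two forming bonds have come at the saddle point, and eight of ten lie between 16% and 20%; here it is 16% on the mean: this step lies at the lower edge of that span. These steps split at their median reaction energy, -76.2 kcal/mol: the more downhill half has its saddle points at a median of 17%, the other half at 19%: in this class the bonds have come less far at the saddle points of the more downhill steps; this step is of the more downhill half. Over 87 classes computed alike the classes' saddle points lie at a median of 27% in the most downhill third of the classes, by their median reaction energies (-107.9 kcal/mol to -31.5 kcal/mol), of 39% in the middle third and of 51% in the third at the uphill end (-9.5 kcal/mol to +39.7 kcal/mol); this step's class, at -76.2 kcal/mol, stands in the first third; for related steps textbooks know this direction, the more downhill the earlier the saddle point, as the Hammond postulate.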